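Start with the groups at the reacting atoms, straight off the drawing: `C[Si](C)(C)[CH:1]=[N+:2]=[N-:9].N#CC[C:6]#[CH:5]>>C[Si](C)(C)[C@@H:1]1[N:2]=[N:9][CH:5]=[C:6]1CC#N`. As drawn, from left to right, this step is a 1,3-dipolar cycloaddition of a diazo compound to an alkyne. On the left, `C[Si](C)(C)[CH:1]=[N+:2]=[N-:9]` is the diazo compound: C1 carries a hydrogen and a trimethylsilyl group, whose silicon holds three methyl groups, and C1 is double-bonded to N2, which has the formal plus charge, while N9 at the end has the formal minus charge. The other molecule, `[CH:5]#[C:6]CC#N`, is a terminal alkyne: C5 carries a hydrogen, C6 carries a methylene group that ends in the cyano group, and the triple bond C6-C5 joins the two. On the right, `C[Si](C)(C)[C@@H:1]1[N:2]=[N:9][CH:5]=[C:6]1CC#N` is one neutral molecule with a five-membered ring of three carbons and two adjacent nitrogens. Going round it, the atoms are C1, N2, N9, C5 and C6. C1-C6 forms, and N9-C5 forms. C1-N2 drops to a single bond. C6-C5 is a double bond on the product side. The formal charges on N2 and N9 are gone. C1 has four different neighbours on this side, hydrogen, silicon, N2 and C6, and is drawn as a stereocentre. All energies are electronic energies in the gas phase; a reaction energy is the difference between the separate, relaxed molecules of the two sides; one set of geometries, optimised at B3LYP-D3(BJ)/def2-SVP, serves both levels. This step's reaction energy is -58.4 kcal/mol at B3LYP-D3(BJ)/def2-SVP and -52.2 kcal/mol at B3LYP-D3(BJ)/def2-TZVP; that is a shift of +6.2 kcal/mol. In this class, with 479 steps counted, shifts run from +4.5 kcal/mol to +7.5 kcal/mol in eight cases of ten, with a median of +5.4 kcal/mol; this step, one of those counted, lies inside that span. For a further step in this class, add 5.4 kcal/mol to the value at B3LYP-D3(BJ)/def2-SVP, and the result estimates that step's reaction energy at B3LYP-D3(BJ)/def2-TZVP; 2.1 kcal/mol is the margin, that span's farthest reach from its median; the margin is on the shift between the two levels alone, not on how accurate either level is. On this step: -58.4 kcal/mol plus 5.4 kcal/mol gives -53.0 kcal/mol; the calculation at B3LYP-D3(BJ)/def2-TZVP has -52.2 kcal/mol; the two values lie 0.8 kcal/mol apart, inside the margin.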